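`N#CC[C:8]1=[C:9](C(F)(F)F)[CH2:4][C:7](=[O:2])[CH2:3]1>>N#CC[C:8]([C:9](C(F)(F)F)=[CH2:4])=[CH2:3].[C-:7]#[O+:2]`

`COc1cccc([C:8]2=[C:9](C(F)(F)F)[CH2:4][C:7](=[O:2])[CH2:3]2)c1>>COc1cccc([C:8]([C:9](C(F)(F)F)=[CH2:4])=[CH2:3])c1.[C-:7]#[O+:2]`

The two reactions shown share their class: either one, taken from left to right as drawn, is a cheletropic loss of carbon monoxide from a cyclic ketone to a diene.

One group on one carbon is the single change between the two structures: C8 bears a cyanomethyl group in the cyanomethyl member and a 3-methoxyphenyl group in the 3-methoxyphenyl member. On the left-hand side of each reaction stands one molecule, a five-membered ring ketone. Its carbonyl is at C7, with a double bond between C8 and C9 across the ring. On the right-hand side stand two molecules: an open-chain diene and carbon monoxide. The bond changes are the same in both members. C4-C7 and C3-C7 break, which opens the ring and frees C7 with O2. C4-C9 rises to a double bond, and so does C8-C3. C9-C8 drops to a single bond, leaving C8 and C9 as the inner carbons of the diene, with C3 and C4 as its methylene ends. C7-O2, double on the left, is the triple bond of carbon monoxide on the right. The changed group stands on C8 on both sides, and C8 is itself an atom whose bonds change, next to C3, one end of a breaking bond. In the cyanomethyl member the group's methylene carbon is the atom attached to C8, with the cyano group one atom out. In the 3-methoxyphenyl member a carbon of the benzene ring is attached to C8, and the methoxy group sits meta to that bond, further off.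

What is compared throughout is the electronic reaction energy at B3LYP-D3(BJ)/def2-SVP; reaction energies are ranked with their signs, the more negative being the lower, and not ranked at 1.0 kcal/mol or less apart; for both members the reaction energy is taken between the separate, relaxed molecules of the two sides, right-hand side less left-hand side; the same structures, those optimised in the gas phase, are used in both media.

In the gas phase the cyanomethyl member shows a reaction energy of 31.4 kcal/mol, the 3-methoxyphenyl member one of 33.1 kcal/mol, so that the cyanomethyl member lies 1.7 kcal/mol lower.

In a conductor-like polarizable continuum model of acetonitrile, 33.6 kcal/mol is computed as the reaction energy of the cyanomethyl member, 35.7 kcal/mol as that of the 3-methoxyphenyl member; the difference comes to 2.1 kcal/mol, and the lower value belongs to the cyanomethyl member.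

The difference, the 3-methoxyphenyl member's reaction energy less the cyanomethyl member's, is what a formal exchange would cost or give: the 3-methoxyphenyl member's reaction forwards together with the cyanomethyl member's backwards.

As the medium changes, the cyanomethyl member's reaction energy shifts by +2.2 kcal/mol, the 3-methoxyphenyl member's by +2.6 kcal/mol; with its sign, the difference is +1.7 kcal/mol before and +2.1 kcal/mol after the change, 0.4 kcal/mol apart.

In this class, where 320 pairs of 264 reactions are counted, signs aside, the median is 2.3 kcal/mol for a reaction energy's shift and 0.4 kcal/mol for a difference's change, and 0.9 kcal/mol bounds the change in eight pairs out of ten; a lower member can be named in the gas phase in 192 pairs: in the conductor-like model of acetonitrile the same member is lower in 175, the other in none, and the call is too close in 17; that count includes this pair.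

For one more pair from the class, take the difference as it stands in the gas phase and use that value in the conductor-like model of acetonitrile: eight pairs out of ten stay within 0.9 kcal/mol; the ranking is kept in 175 of 192 ranked pairs; single reaction energies are shifted at least twice as much, 2.3 kcal/mol against 0.4 kcal/mol in the median; agreement between the two settings is counted; the accuracy of the continuum model is a separate matter.

The rule, applied to this pair, misses by 0.4 kcal/mol, within the 0.9 kcal/mol allowed; in the gas phase as in the conductor-like model of acetonitrile, the lower reaction energy belongs to the cyanomethyl member.

How often such an estimate holds was counted on some computed cases of the class; for further cases it may hold less often.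

The gas-phase reaction energies are better taken from ωB97M-V/def2-TZVP, which on the same geometries gives +25.4 kcal/mol for the cyanomethyl member and +26.3 kcal/mol for the 3-methoxyphenyl member.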